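How high is the barrier of this step, and how long are the changing bonds at the transition state?

Let us begin with the drawn structures: `c1s[c:5](cc1)[C@H:8](C(NCc1ccccc1)=O)N.O=C1c2ccccc2C(=O)[N:4]1[O:6]>>c1ccs[c:5]1[C:8](N)C(=O)NCc1ccccc1.c1cc2C(=O)[N:4](C(c2cc1)=O)[OH:6]`. On the left, C8 of the substrate carries an amino group, an amide carbonyl carbon, the thiophene ring through C5, and H8. In the phthalimide oxyl, O6 sits on N4, the imide nitrogen. On the right, the former H8 sits on O6, and C8 is a carbon radical. So C8-H8 breaks and H8-O6 forms. As drawn, the step is a hydrogen atom transfer to the phthalimide N-oxyl radical.

Before any calculation, a forecaster tried this from the drawing. The forecaster had the drawings, the changing bonds, the method and the questions, but no number. The forecaster reasoned that the electron-poor imide would make the new oxygen-hydrogen bond fairly strong. It thought that three stabilising neighbours on C8 would make the C8-H8 bond unusually weak: the amino group, the amide carbonyl and the thienyl ring. The forecaster concluded that the step should be clearly exothermic. Polar charge transfer from the substrate to the oxyl oxygen should help the transition state further. Against this, the forecaster thought that the amino lone pair and the thiophene ring might align only partly with the breaking bond. It thought that measuring from the bound partners would add to the barrier. The forecaster inferred its barrier from the driving force. The forecaster expected a somewhat early transition state, with C8-H8 stretched moderately and H8-O6 longer than in the product.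

Now to the calculation. A word on the setting: gas-phase electronic energy is meant, measured from the complex of the two partners. OrbMol v2 (a neural network potential) supplied energies and geometries. The potential stands in for ωB97M-V with def2-TZVPD. A small network trained on like steps at the potential's target DFT level corrected each electronic energy.

For the step as a whole there is a reaction energy that comes to -8.6 kcal/mol between the two end minima, where the products remain together as one complex. Its height comes out as a barrier of 18.4 kcal/mol. The blind forecast of 8.0 kcal/mol for the barrier proved 10.4 kcal/mol too low. Just one starting arrangement and conformer of the partners was followed.

Next come the neighbouring bonds. C8-C5 joins C8 to the thiophene ring, and N4-O6 joins the oxyl oxygen to the imide nitrogen. The optimised structures have C8-C5 measuring 1.51 Å at the start of the path, C8-C5 at 1.49 Å in the transition state and C8-C5 at 1.41 Å at the path's product end. The same three pictures give N4-O6 at 1.25 Å at the path's reactant end, N4-O6 at 1.31 Å in the transition structure and N4-O6 at 1.36 Å at the product end of the path.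

Now take the bond that breaks. In the calculation we find C8-H8 of length 1.10 Å in the path's first minimum and C8-H8 at 1.25 Å at the transition state. The guess of 1.24 Å for C8-H8 ended up 0.01 Å too short.

That leaves the bond that forms. Here the calculation yields H8-O6 of length 0.98 Å at the path's product end and H8-O6 at 1.36 Å in the transition structure. The forecast of 1.31 Å for H8-O6 proved 0.05 Å too short. Zero-point energy is left out of the electronic energies, and a hydrogen moves in this step. The drawing leaves out a hydrogen bond from the former H8 to a nitrogen (one bond from C8), present at the end. A hydrogen bond that is not drawn joins a hydrogen on nitrogen that stays on its atom to a carbonyl oxygen (two bonds from N4) at all three points.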